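Which bonds have to be made and which broken, label by label? Read them off the reaction as drawn: `C=C/[CH:9]=[N+:5](/C)[O-:8].COC[N:1]=[CH2:2]>>C=C[C@H:9]1[N:5](C)[O:8][CH2:2][N:1]1COC`. As drawn, from left to right, this step is a 1,3-dipolar cycloaddition of a nitrone to an imine. On the left you have two molecules. One is the nitrone: C9 carries a vinyl group and one hydrogen and is double-bonded to N5, N5 carries a methyl group and the formal positive charge, and O8, bonded to N5, carries the formal negative charge. The other is the imine: N1 bears a methoxymethyl group and is double-bonded to the methylene end, C2. What is new on the right? Two bonds form: C9-N1 joins the nitrone's carbon to the imine's nitrogen, and O8-C2 joins the nitrone's oxygen to the imine's carbon. What is gone? No atom leaves either partner: C9-N5 drops to a single bond, and N1-C2 drops to a single bond. The product is one neutral molecule with a saturated ring of five atoms, running C9, N5, O8, C2, N1, and both formal charges are gone. In that ring, C9 is a stereocentre, drawn as one configuration. Only the level of the energy changes: the geometries are those of B3LYP-D3(BJ)/def2-SVP; reaction energies are differences between the separate, relaxed molecules of the two sides; electronic energies in the gas phase are used throughout. This step's reaction energy is -18.7 kcal/mol at B3LYP-D3(BJ)/def2-SVP and -23.6 kcal/mol at ωB97M-V/def2-TZVP; that is a shift of -4.9 kcal/mol. For this class (73 counted steps), the shift has its median at -2.9 kcal/mol; -5.4 kcal/mol to -1.5 kcal/mol holds eight of ten; among those counted, this step lies inside that span. On a further step of the class, the class's rule gives its reaction energy at ωB97M-V/def2-TZVP as the one at B3LYP-D3(BJ)/def2-SVP less 2.9 kcal/mol, usually to within 2.5 kcal/mol, as far as that span reaches from the median; the margin is on the shift between the two levels alone, not on how accurate either level is. On this step: -18.7 kcal/mol less 2.9 kcal/mol gives -21.6 kcal/mol; at ωB97M-V/def2-TZVP the calculation gives -23.6 kcal/mol, a gap of 2.0 kcal/mol, inside the margin.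

How often such an estimate holds was counted on some computed cases of the class; for further cases it may hold less often.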